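Which bonds have to be made and broken in `Fc1c(F)c(F)c([C:4]#[N+:2][CH2-:7])c(F)c1F.CN(C)[C:9]#[N:6]>>CN(C)[C:9]1=[N:6][CH2:7][N:2]=[C:4]1c1c(F)c(F)c(F)c(F)c1F`?

Two bonds have to be made, C4-C9 and C7-N6. As drawn, from left to right, this step is a 1,3-dipolar cycloaddition of a nitrile ylide to a cyano group. Each new bond joins one end of the ylide's three-atom chain to one end of the cyano group.

The left side holds two molecules. The nitrile ylide has the chain C4, N2, C7. C4 carries a benzene ring with five fluorines and is joined to N2 by a triple bond. N2 bears a formal positive charge and has a single bond to C7, a methylene end with a formal negative charge. The partner is dimethylcyanamide, where C9 carries a dimethylamino group and a triple bond to the terminal atom N6.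

The right side holds one molecule, without formal charges, built on a five-membered ring of three carbons and two nitrogens. The new bond C4-C9 is a single bond between the carbon with the fluorinated ring and the carbon with the dimethylamino group. The new bond C7-N6 is a single bond as well. Nothing is broken outright: C9-N6 is triple on the left and double on the right, and C4 and N2 are likewise triply bonded on the left and doubly bonded on the right. In the ring, C7 carries two hydrogens and is bonded to N6 and N2.

Each reaction energy is taken between the separate, relaxed molecules of the two sides; all energies are electronic energies in the gas phase; both levels are run on one set of geometries, from B3LYP-D3(BJ)/def2-SVP. The reaction energy of this step is -66.0 kcal/mol at M06-2X/def2-TZVP, -70.9 kcal/mol at ωB97M-V/def2-TZVP: a shift of -4.9 kcal/mol. Within the class, over 54 counted steps, the median shift is -4.0 kcal/mol, with eight of ten between -4.6 kcal/mol and -3.4 kcal/mol; this step is among those counted and lies under that span. With a further step of this class in hand, the class's rule gives that step's reaction energy at ωB97M-V/def2-TZVP as the one at M06-2X/def2-TZVP less 4.0 kcal/mol; 0.6 kcal/mol is the margin (how far that span reaches from its median); that margin is on the change of level alone. For this step the rule yields -66.0 kcal/mol less 4.0 kcal/mol, that is -70.0 kcal/mol; at ωB97M-V/def2-TZVP the calculation gives -70.9 kcal/mol; the difference, 0.9 kcal/mol, is outside the margin; if the 4.0 kcal/mol is left out, the gap comes to 4.9 kcal/mol.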